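`[CH2:4]=[O+:6][O-:3].CC(=O)N(C)[C:1](C)=[CH2:7]>>CC(=O)N(C)[C:1]1(C)[CH2:4][O:6][O:3][CH2:7]1`

`[CH2:4]=[O+:6][O-:3].C[C:1](c1ccccc1)=[CH2:7]>>C[C:1]1(c2ccccc2)[CH2:4][O:6][O:3][CH2:7]1`

One class holds both reactions shown: taken from left to right as drawn, either one is a 1,3-dipolar cycloaddition of a carbonyl oxide to an alkene.

The single change between the two structures is the group on C1: an acetyl(methyl)amino group in the acetyl(methyl)amino member, a phenyl group in the phenyl member. On the left-hand side of each reaction stand two molecules: the carbonyl oxide, with its chain of C4, O6 and O3, and an alkene whose double bond joins C1 to the methylene end C7. The carbonyl oxide carries a formal positive charge on O6 and a formal negative charge on O3. The right-hand side of each reaction is one molecule holding a five-membered ring of three carbon atoms and two oxygen atoms. That ring runs through C1, C4, O6, O3 and C7. In both members, two bonds form, C4-C1 and O3-C7. C4-O6 drops to a single bond, C1-C7 drops to a single bond, and the formal charges on O6 and O3 are gone. The changed group stands on C1 on both sides of each reaction, directly on an atom whose bonds change: in the acetyl(methyl)amino member it is attached through its nitrogen atom, in the phenyl member through a ring carbon atom.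

The level B3LYP-D3(BJ)/def2-SVP and the gas phase are common to the four reaction energies; reactants and products keep the structures optimised at B3LYP-D3(BJ)/def2-SVP, where their harmonic frequencies are computed as well; a difference of 1.0 kcal/mol or less is too close to call; above that, the lower reaction energy is the more negative or less positive one; either member's reaction energy is a difference between the separate, relaxed molecules of the two sides: right-hand side less left-hand side; in the zero-point-corrected energy each molecule's electronic energy is raised by the zero-point energy of its harmonic vibrations.

The reaction energies in electronic energy are -62.4 kcal/mol (the acetyl(methyl)amino member) and -63.3 kcal/mol (the phenyl member); with a difference of 0.9 kcal/mol no lower member is named.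

In the zero-point-corrected energy the acetyl(methyl)amino member shows a reaction energy of -56.8 kcal/mol, the phenyl member one of -57.9 kcal/mol; the two differ by 1.1 kcal/mol, with the phenyl member the lower.

Subtracting the acetyl(methyl)amino member's reaction energy from the phenyl member's gives the energy of a formal exchange: the phenyl member's reaction forwards, the acetyl(methyl)amino member's backwards.

As the kind of energy changes, the acetyl(methyl)amino member's reaction energy shifts by +5.6 kcal/mol, the phenyl member's by +5.4 kcal/mol; the difference between the two changes by 0.2 kcal/mol, from -0.9 kcal/mol to -1.1 kcal/mol.

For 196 counted pairs from 175 reactions of the class, signs aside, the median is 5.2 kcal/mol for a reaction energy's shift and 0.2 kcal/mol for a difference's change, and 0.4 kcal/mol bounds the change in eight pairs out of ten; a lower member is named in electronic energy in 136 pairs; in the zero-point-corrected energy that member stays lower in 130, gives way in none, and the call is too close in 6; this pair is one of the pairs counted for the class.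

On a further pair from this class, no correction is applied: the difference in electronic energy is taken over in the zero-point-corrected energy, and eight times out of ten that misses by 0.4 kcal/mol or less; the lower member stays the lower in 130 of 136 pairs that can be ranked; single reaction energies are shifted at least twice as much, 5.2 kcal/mol against 0.2 kcal/mol in the median; the 0.4 kcal/mol reflects how the differences scatter, not how accurate the harmonic treatment is.

Held against that rule, this pair's difference changes by 0.2 kcal/mol, within the rule's 0.4 kcal/mol; in electronic energy no lower member can be named, while in the zero-point-corrected energy the phenyl member lies lower.

How often such an estimate holds was counted on some computed cases of the class; for further cases it may hold less often.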